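The trimethylsilyl member: `C[Si](C)(C)[C:2]1=[CH:5][C@H:7](C)[C:6](=O)[O:4][CH2:9]1>>C[Si](C)(C)[C:2](/[CH:5]=[CH:7]/C)=[CH2:9].O=[C:6]=[O:4]`

The trifluoromethyl member: `C[C@@H:7]1[CH:5]=[C:2](C(F)(F)F)[CH2:9][O:4][C:6]1=O>>C/[CH:7]=[CH:5]/[C:2](C(F)(F)F)=[CH2:9].O=[C:6]=[O:4]`

The two reactions shown share their class: either one, taken from left to right as drawn, is a retro-hetero-Diels-Alder loss of carbon dioxide from a 3,6-dihydro-2-pyranone to a diene.

The trimethylsilyl member and the trifluoromethyl member share one ring and one set of labels. On the left-hand side of each stands a single molecule: a six-membered ring of C2, C5, C7, C6, O4 and C9, with a methyl group on C7, a carbonyl oxygen on C6 and a double bond between C2 and C5. On the right-hand side of each stand two molecules: carbon dioxide, made up of C6, O4 and the carbonyl oxygen, and an open-chain diene built on the carbon chain C9, C2, C5, C7. Two bonds are gone on the right-hand side, C7-C6 and C9-O4, and the ring is open. C7-C5 rises to a double bond, C2-C9 rises to a double bond and O4-C6 rises to a double bond, while C5-C2 drops to a single bond. The one group changed is the group on C2: trimethylsilyl in one member, trifluoromethyl in the other. On the left-hand side it sits on a ring atom of the double bond, an atom whose bonds change, next to C9. On the right-hand side it sits on that same atom, now an inner carbon of the diene.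

The same structures, those optimised at B3LYP-D3(BJ)/def2-SVP, are used at both levels; a difference of 1.0 kcal/mol or less is too close to call; above that, the lower reaction energy is the more negative or less positive one; a reaction energy is, for both members, the difference between the separate, relaxed molecules of the two sides, left-hand side subtracted from right-hand side; the reaction energies compared are electronic ones, for the gas phase.

At B3LYP-D3(BJ)/def2-SVP, 2.8 kcal/mol is computed as the reaction energy of the trimethylsilyl member, 0.5 kcal/mol as that of the trifluoromethyl member, so that the trifluoromethyl member lies 2.3 kcal/mol lower.

For the reaction energy at ωB97M-V/def2-TZVP the calculation returns 2.9 kcal/mol for the trimethylsilyl member and 0.2 kcal/mol for the trifluoromethyl member: a difference of 2.7 kcal/mol, and the trifluoromethyl member lies lower.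

Run the trifluoromethyl member's reaction forwards and the trimethylsilyl member's backwards, on paper: the energy of that exchange is the trifluoromethyl member's reaction energy less the trimethylsilyl member's.

The shifts from B3LYP-D3(BJ)/def2-SVP to ωB97M-V/def2-TZVP are +0.1 kcal/mol (the trimethylsilyl member) and -0.3 kcal/mol (the trifluoromethyl member): the difference goes from -2.3 kcal/mol to -2.7 kcal/mol, a change of 0.4 kcal/mol.

For this class the count runs over 387 pairs, which draw on 306 reactions: 0.4 kcal/mol is the median size of a difference's change, 1.3 kcal/mol that of a reaction energy's shift; in eight pairs out of ten the change is 1.2 kcal/mol or less; a lower member is named at B3LYP-D3(BJ)/def2-SVP in 285 pairs; at ωB97M-V/def2-TZVP that member stays lower in 254, gives way in none, and the call is too close in 31; that count includes this pair.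

If a further pair from the class is to be judged, carry the difference at B3LYP-D3(BJ)/def2-SVP over unchanged; eight times out of ten the difference at ωB97M-V/def2-TZVP lies within 1.2 kcal/mol of that; the lower member stays the lower in 254 of 285 pairs that can be ranked; the 0.4 kcal/mol of a difference compares with 1.3 kcal/mol for a reaction energy on its own: at least double; whether either level is right in itself, these counts do not say.

Held against that rule, this pair's difference changes by 0.4 kcal/mol, within the rule's 1.2 kcal/mol; and the trifluoromethyl member keeps the lower reaction energy from B3LYP-D3(BJ)/def2-SVP to ωB97M-V/def2-TZVP.

How often such an estimate holds was counted on some computed cases of the class; for further cases it may hold less often.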